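`Cl[C:9]#[N+:8][O-:2].C[C:1]1=[CH:4]CCCC1=O`

When you change the group on C1 of a ring ketone, which other quantity moves along with the barrier? Let us walk there from the structures, and begin with the methyl member as one whole reaction: `Cl[C:9]#[N+:8][O-:2].C[C:1]1=[CH:4]CCCC1=O>>C[C@:1]12C(=O)CCC[C@H:4]1[O:2][N:8]=[C:9]2Cl`.

Look at the left side. One molecule, `[O-:2][N+:8]#[C:9]Cl`, stays the same in all four members. Chlorine sits on C9, C9 is bound to N8, and N8 is bound to O2, with a formal plus on N8 and a formal minus on O2. Its partner, `C[C:1]1=[CH:4]CCCC1=O`, is a six-membered ring with a ketone. The ring double bond joins C1 and C4.

What has to happen? Two bonds form, C9-C1 and O2-C4, and the reacting atoms C9, N8, O2, C4 and C1 make up a ring of five atoms at the transition state. C1-C4 drops to a single bond. C9-N8 is drawn as a triple bond on the left and as a double bond on the right. All four members share this.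

So what differs? Just the group on C1. Beside the methyl partner you have the chloro partner `O=C1CCC[CH:4]=[C:1]1Cl`, the methoxy partner `CO[C:1]1=[CH:4]CCCC1=O` and the fluoro partner `O=C1CCC[CH:4]=[C:1]1F`. Notice where that group stands: directly on a reacting atom, the carbon that takes up C9, which is also bonded to the ketone carbon. C4 carries a hydrogen in every member. Can you sort the four? Go by the atom attached to C1: carbon in the methyl member, oxygen in the methoxy member, a halogen in the chloro and fluoro members.

Now to the energies, where one convention applies: energies are given in electronic energy at ωB97M-V/def2-TZVP//B3LYP-D3(BJ)/def2-SVP in the gas phase, unless something else is named, and a barrier is counted from the separated molecules. How high is the climb? Start with a pair: the barrier in electronic energy above the separated molecules at ωB97M-V/def2-TZVP//B3LYP-D3(BJ)/def2-SVP in the gas phase for the methyl member, 7.5 kcal/mol, and that for the chloro member, 7.8 kcal/mol, are about the same. Next comes a 9.7 kcal/mol barrier in electronic energy above the separated molecules at ωB97M-V/def2-TZVP//B3LYP-D3(BJ)/def2-SVP in the gas phase for the methoxy member. Then you have an 8.7 kcal/mol barrier in electronic energy above the separated molecules at ωB97M-V/def2-TZVP//B3LYP-D3(BJ)/def2-SVP in the gas phase for the fluoro member. Across the four, the calculation finds a range of 2.2 kcal/mol between the lowest and the highest value of the barrier in electronic energy above the separated molecules at ωB97M-V/def2-TZVP//B3LYP-D3(BJ)/def2-SVP in the gas phase in the series.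

What do these saddle points look like? For the question of how far each bond has come, note that bond orders are Wiberg bond orders in the IAO basis, at B3LYP-D3(BJ)/def2-SVP. And where on the path do they stand? The transition state is early in all four members. How far apart are the reacting atoms? The optimised structures have C9-C1 at 2.31 Å and O2-C4 at 2.32 Å at the transition state of the methyl member, and also C9-C1 at 2.28 Å and O2-C4 at 2.24 Å at the transition state of the chloro member. The remaining pair shows C9-C1 at 2.28 Å and O2-C4 at 2.27 Å at the transition state of the methoxy member, and C9-C1 at 2.27 Å and O2-C4 at 2.27 Å at the transition state of the fluoro member.

Now turn from distances to bond orders, member by member. C9-C1 has made 23% of its change in bond order at the transition state of the methyl member, and O2-C4 has made 23% of its change in bond order. C9-C1 has made 25% of its change in bond order at the transition state of the chloro member, and O2-C4 has made 27% of its change in bond order. Compare the two new bonds there: O2-C4 and C9-C1 are about equally far along at the transition state of the chloro member. C9-C1 has made 25% of its change in bond order at the transition state of the methoxy member, and O2-C4 has made 26% of its change in bond order. For that pair of bonds, too, O2-C4 and C9-C1 are about equally far along at the transition state of the methoxy member. C9-C1 has made 25% of its change in bond order at the transition state of the fluoro member, and O2-C4 has made 25% of its change in bond order.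

Now look at the right side of the reaction. The product, here `C[C@:1]12C(=O)CCC[C@H:4]1[O:2][N:8]=[C:9]2Cl`, keeps the six-membered ring and has a new five-membered ring attached along C1-C4. C9 still carries its chlorine, and C1 still carries the group that varies.

What does the whole step come to, from the separate molecules to that product? The calculation gives a reaction energy for the methyl member of -56.2 kcal/mol in electronic energy between the separate, relaxed molecules of the two sides at ωB97M-V/def2-TZVP//B3LYP-D3(BJ)/def2-SVP in the gas phase. Beside it stands a reaction energy for the chloro member of -54.0 kcal/mol in electronic energy between the separate, relaxed molecules of the two sides at ωB97M-V/def2-TZVP//B3LYP-D3(BJ)/def2-SVP in the gas phase. Then comes a reaction energy for the methoxy member of -52.8 kcal/mol in electronic energy between the separate, relaxed molecules of the two sides at ωB97M-V/def2-TZVP//B3LYP-D3(BJ)/def2-SVP in the gas phase. The series is complete with a reaction energy for the fluoro member of -55.0 kcal/mol in electronic energy between the separate, relaxed molecules of the two sides at ωB97M-V/def2-TZVP//B3LYP-D3(BJ)/def2-SVP in the gas phase.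

Does the reaction energy go along with the barrier here?

Among the four members, in every pair that differs in both, except the chloro and fluoro pair, the lower barrier in electronic energy above the separated molecules at ωB97M-V/def2-TZVP//B3LYP-D3(BJ)/def2-SVP in the gas phase goes with the lower reaction energy between the separate, relaxed molecules of the two sides.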